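`C=C[C:1](C(=O)OC)=[N+:6]=[N-:5].FC(F)(F)[C:8]#[CH:3]>>C=C[C@@:1]1(C(=O)OC)[N:6]=[N:5][C:8](C(F)(F)F)=[CH:3]1`

`CC[C:1](C(=O)OC)=[N+:6]=[N-:5].FC(F)(F)[C:8]#[CH:3]>>CC[C@:1]1(C(=O)OC)[N:6]=[N:5][C:8](C(F)(F)F)=[CH:3]1`

Each of the two reactions drawn here, read from left to right, is a 1,3-dipolar cycloaddition of a diazo compound to an alkyne.

One thing differs between the two drawings: the vinyl member has a vinyl group on C1, where the ethyl member has an ethyl group. Everything else is the same. Each diazo compound is a methyl ester. C1 carries the ester group and the changed group, and it is double-bonded to N6, which is double-bonded to the end nitrogen, N5. As drawn, N6 has the positive charge and N5 the negative one. The partner in both members is the same small alkyne, with a hydrogen on C3 and a trifluoromethyl group on C8, and C3-C8 is its triple bond.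

Two bonds form in both members: C1-C3 and N5-C8. C1-N6 drops to a single bond, and C3-C8 drops to a double bond. No atom leaves, and both nitrogens stay in the product. The changed group sits directly on C1, an atom that gains a bond. The carbon-carbon double bond of the vinyl group is drawn unchanged in its product.

Each product is a ring of five atoms, C1, N6, N5, C8 and C3, with a double bond between N6 and N5 and another between C8 and C3. C1 is now a ring carbon with four single bonds: to N6, to C3, to the ester group and to the vinyl or ethyl group. The trifluoromethyl group stays on C8, and the hydrogen stays on C3.

All barriers here are electronic energies in the gas phase; at 1.0 kcal/mol or less a gap counts as too close to call; either member's barrier starts from the separated molecules; no structure is optimised anew for either level: the geometries are those of B3LYP-D3(BJ)/def2-SVP.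

The vinyl member's barrier stands at 17.9 kcal/mol and the ethyl member's at 14.4 kcal/mol at M06-2X/def2-TZVP, a gap of 3.5 kcal/mol with the ethyl member as the lower.

At ωB97M-V/def2-TZVP the calculation gives 15.7 kcal/mol for the vinyl member and 12.5 kcal/mol for the ethyl member: the two lie 3.2 kcal/mol apart, and the ethyl member has the lower barrier.

From M06-2X/def2-TZVP to ωB97M-V/def2-TZVP the vinyl member's barrier moves by -2.2 kcal/mol and the ethyl member's by -1.9 kcal/mol: the gap (the ethyl member's barrier less the vinyl member's) goes from -3.5 kcal/mol to -3.2 kcal/mol and so moves by 0.3 kcal/mol.

For the 329 pairs counted in this class, which 315 reactions make up, the median size of a barrier's move is 1.7 kcal/mol, that of a gap's move 0.2 kcal/mol; 0.5 kcal/mol or less holds for eight of ten gaps; the order that is called at M06-2X/def2-TZVP, in 252 pairs, stands at ωB97M-V/def2-TZVP in 239, is turned round in none and is too close to call in 13; this pair is one of those counted.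

Where a further pair of the class comes in, carry the gap over from M06-2X/def2-TZVP to ωB97M-V/def2-TZVP unchanged and allow 0.5 kcal/mol, which covers eight cases of ten; a barrier by itself moves by 1.7 kcal/mol in the median, at least twice as far as a gap (0.2 kcal/mol); these numbers are on the change of level alone, not on how true either level is.

The gap of this pair moves by 0.3 kcal/mol, which lies within the 0.5 kcal/mol of eight in ten; and the order stands: the lower barrier is the ethyl member's at M06-2X/def2-TZVP and at ωB97M-V/def2-TZVP.

How often such an estimate holds was counted on some computed cases of the class; for further cases it may hold less often.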